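Bonds to make and break in `C/[C:3](N)=[NH+:8]/[C-:2](C)C.O[CH3:5]>>C[CH:3](N)[NH:8][C:2](C)(C)[CH2:5]O`: C2-C5 forms, C3-H5 forms, C5-H5 breaks, and C3-N8 drops to a single bond. A carbon-carbon bond forms, a carbon-hydrogen bond forms, a carbon-hydrogen bond breaks and a carbon-nitrogen double bond becomes a single bond: this pattern the step shares with the other members of its class, steps that start from two molecules, all from a public data set, all recomputed at one level. Of a structure only the changing bonds, and which of them have an atom in common, decide on membership; 10 non-hydrogen atoms is the largest member's size. Now the partners as drawn. One is a small open chain, neutral overall, with two formal charges on neighbouring atoms. C3 bears a methyl group and an amino group and is double-bonded to N8. N8 carries the formal plus charge and one hydrogen, and its other neighbour is C2. C2 carries the formal minus charge and two methyl groups, which gives it three bonds as drawn. The other partner is methanol: C5 bears the hydroxyl group, H5 and two further hydrogens. C3 and C2 are the two ends of the three-atom chain through N8, and methanol delivers one piece to each end: H5 goes to C3, and C5 with its hydroxyl group goes to C2. In the product, C2 has four bonds, to N8, C5 and the two methyl groups, and C3 bears the former H5 as its new substituent. N8 is a neutral amine nitrogen, and both formal charges are gone. At the saddle point the reacting atoms C2, C5, H5, C3 and N8 form a ring of five atoms. Both barriers count from the separated molecules, at B3LYP-D3(BJ)/def2-SVP in the gas phase, with geometries and harmonic frequencies of that level; in this class two molecules meet at the saddle point. Vibrations keep half a quantum each even at absolute zero: the zero-point energy; its change on the way to the saddle point goes into the barrier. -0.2 kcal/mol: that is the correction of this step, whose barrier is 24.2 kcal/mol in electronic energy and 24.0 kcal/mol with zero-point energy. Four in five of 64 counted steps of the class show a correction from -1.6 kcal/mol to -0.2 kcal/mol, median -0.9 kcal/mol; this step's correction lies at the upper end of that range. An estimate for a further step of the class: its electronic barrier with 0.9 kcal/mol taken off, give or take 0.7 kcal/mol; at least four counted steps in five bear that out. On this step the rule predicts 23.3 kcal/mol, the calculation finds 24.0 kcal/mol, 0.7 kcal/mol away, inside the margin.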